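The question is what happens, bond by bond, in the step `CC[B:2](CC)[CH2:7]/[CH:8]=[CH:6]/C1CC1>>CC[B:2](CC)[C@H:6](C1CC1)[CH:8]=[CH2:7]`, and how high its barrier is.

In the reactant, B2 carries two ethyl groups and the methylene carbon C7. C7 is joined to C8, C8 is joined by a double bond to C6, and C6 carries a cyclopropyl group, a ring of three carbons. In the product, B2 still carries the two ethyl groups but stands on C6, next to the same cyclopropyl group, while C8 and C7 make up a terminal vinyl group. Comparing the two drawings, the B2-C6 bond forms and the B2-C7 bond breaks. C7-C8 rises to a double bond and C8-C6 drops to a single bond. The step drawn here, read from left to right, is a 1,3-borotropic shift of an allylboron compound.

What would one expect from these structures? The forecaster reasoned that the empty p orbital on the trivalent boron would lean over the double bond and accept electron density from it. It pictured a compact cyclic arrangement with boron bridging C6 and C7 and C8 at the apex. No intermediate was expected, so the path should run through one transition state in a single stage. The making of B2-C6 and the breaking of B2-C7 should go hand in hand. The forecaster argued that the conjugation between the cyclopropyl group and the double bond would be lost in the product. The product should therefore lie somewhat above the reactant, and the transition state should be late. The forecaster judged that this would also push the barrier up a bit.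

The answer now goes along the path. In what follows, energies are given in electronic energy at B3LYP-D3(BJ)/def2-SVP in the gas phase, unless something else is named, and a barrier is counted from the minimum at the reactant end of the path. The bond orders are of Wiberg's kind, in the IAO basis and the charges are IAO charges.

In the calculation, for the two bonds at B2, 2% into the stretch of the path in which the bonds change, the electronic energy at B3LYP-D3(BJ)/def2-SVP in the gas phase stands at 3.5 kcal/mol above the minimum at the reactant end of the path; B2-C6 is 2.63 Å long (bond order 0.13), B2-C7 is 1.59 Å long (0.94).

Where does the transition state lie? The transition state lies at 64% of the stretch of the path in which the bonds change. The blind forecast that the transition state would be late does not hold: the two forming and breaking bonds have made 60% of their change in bond order at the transition state, on average: by that measure (under 40% early, over 60% late) it is central; where it lies on the way, in per cent of the stretch, is another measure.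

Do the two bonds at B2 change together or one after the other? B2-C6 is half changed at 54% of the stretch of the path in which the bonds change; B2-C7 is half changed at 64% of that stretch. At the transition state, B2-C7 is less advanced than B2-C6. The blind forecast that the two bonds would change together along the path has the numbers leaning against it: they put B2-C6 ahead, though not by enough on every measure for a firm call.

How high is the climb? The calculation gives an 11.5 kcal/mol barrier in electronic energy above the minimum at the reactant end of the path at ωB97M-V/def2-TZVP//B3LYP-D3(BJ)/def2-SVP in the gas phase. Beside it stands a 14.3 kcal/mol barrier in electronic energy above the minimum at the reactant end of the path at B3LYP-D3(BJ)/def2-SVP in the gas phase. The blind forecast of 16.0 kcal/mol for the barrier in electronic energy above the minimum at the reactant end of the path at B3LYP-D3(BJ)/def2-SVP in the gas phase was 1.7 kcal/mol too high, which counts as a hit. The blind forecast that the path would run in one stage holds: the path has a single stage.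

Turn again to B2-C6 and B2-C7: 98% into the stretch of the path in which the bonds change, the electronic energy at B3LYP-D3(BJ)/def2-SVP in the gas phase stands at 7.7 kcal/mol above the minimum at the reactant end of the path; B2-C6 is 1.59 Å long (bond order 0.91), B2-C7 is 2.64 Å long (0.13). At 98% of that stretch the path is not yet at its end: the energy there lies 3.3 kcal/mol above the minimum at the product end of the path. The step has a reaction energy in electronic energy between the minima at the two ends of the path at B3LYP-D3(BJ)/def2-SVP in the gas phase that comes to 4.4 kcal/mol.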